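In `C[C@H:1]1[CH:9]=[C:4](C2OCCO2)[CH2:6][N:5]=[N:8]1>>C/[CH:1]=[CH:9]/[C:4](C1OCCO1)=[CH2:6].[N:5]#[N:8]`, a methyl group and one hydrogen sit on C1, two hydrogens sit on C6, and a dioxolane ring sits on C4, attached through the ring carbon between its two oxygens. As drawn, from left to right, this step is a retro-Diels-Alder loss of dinitrogen from a 3,6-dihydropyridazine to a diene. The left side is one molecule, `C[C@H:1]1[CH:9]=[C:4](C2OCCO2)[CH2:6][N:5]=[N:8]1`, a six-membered ring that holds two adjacent nitrogens joined by a double bond and, opposite them, a carbon-carbon double bond. C1 is a stereocentre as drawn, and C6 is a methylene group. The right side holds two molecules: the open-chain diene `[CH2:6]=[C:4](/[CH:9]=[CH:1]/C)C1OCCO1` and dinitrogen `[N:5]#[N:8]`. Two bonds break, C1-N8 and C6-N5, and each is a carbon-nitrogen single bond. No two atoms are joined on the right side that are not already joined on the left. C1-C9 rises to a double bond, and C4-C6 rises to a double bond. C9-C4 drops to a single bond. N5-N8 rises to a triple bond, and the two nitrogens, which carry no other substituent, leave as one molecule. C1 is no stereocentre on the right side: its new double bond is drawn E, with the methyl group and C4 trans across C1-C9. The dioxolane ring stands on an inner carbon of the diene, C4, next to the methylene end at C6. Everything here is at B3LYP-D3(BJ)/def2-SVP in the gas phase, the geometries and harmonic frequencies too; each reaction energy is the difference between the separate, relaxed molecules of the two sides: what the product side has, less what the reactant side has; throughout this class one molecule becomes two; each species counts as an ideal gas at 1 atm, 298.15 K. This step's reaction energy is -30.7 kcal/mol in electronic energy and -45.3 kcal/mol in free energy: a correction of -14.6 kcal/mol. One molecule ends as two, so vibration has turned into free motion: the entropy term alone comes to -12.4 kcal/mol; the rest of the correction, -2.2 kcal/mol, is zero-point energy and thermal enthalpy. Class aside, over 8,144 computed steps in which one molecule becomes two, none larger than 24 non-hydrogen atoms, the middle one of the corrections is -15.1 kcal/mol; four in five stay between -17.1 kcal/mol and -13.3 kcal/mol; for a step whose class is not counted, that gives: electronic reaction energy less 15.1 kcal/mol, margin 2.0 kcal/mol. The margin is too narrow for some kinds of splitting, though, which take off about 18 kcal/mol. -14.8 kcal/mol is the median correction of 345 counted steps of this one class; four in five of them lie from -15.4 kcal/mol to -14.1 kcal/mol; this step's own correction lies inside that range. Knowing the class sharpens the estimate: take 14.8 kcal/mol off the electronic reaction energy of a further step to reach the one in free energy, margin 0.7 kcal/mol (how far that range reaches from its median); the two margins come from how far the corrections scatter; the error of the level itself is in neither. For this step the coarser estimate is -45.8 kcal/mol, the computed value -45.3 kcal/mol: 0.5 kcal/mol away, inside the coarser rule's margin of 2.0 kcal/mol. With the class known, -30.7 kcal/mol less 14.8 kcal/mol comes to -45.5 kcal/mol, which leaves 0.2 kcal/mol to the computed -45.3 kcal/mol, inside the class's margin of 0.7 kcal/mol; the nearer estimate is the class's.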